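`[RhH2+:3]<-1<-2(<-[CH:5](=[CH2:1]2)CCSC[C@H](N)C(=O)OC)(<-[P:2](C(C)C)(CC[P:6]1(C(C)C)C(C)C)C(C)C)<-[OH]C`

Start with the organic partner: the methyl ester of an amino acid, whose chain runs from the stereocentre bearing the amine through a methylene to a sulfur, then through a pair of methylene groups to the alkene C5-C1, and that alkene lies side-on on Rh3. The sulfur, the amine and the ester stay away from the metal. Here is the step: `[RhH2+:3]<-1<-2(<-[CH:5](=[CH2:1]2)CCSC[C@H](N)C(=O)OC)(<-[P:2](C(C)C)(CC[P:6]1(C(C)C)C(C)C)C(C)C)<-[OH]C>>[RhH+:3]<-1([C@@H:5](CCSC[C@H](N)C(OC)=O)[CH3:1])(<-[OH]C)<-[P:2](CC[P:6]1(C(C)C)C(C)C)(C(C)C)C(C)C`. The step is a hydride shift from a cationic rhodium dihydride to the end carbon of a bound alkene. Every figure below belongs to this one calculation. Geometries and energies were obtained with the neural network potential OrbMol v2. What holds Rh3 at the start? The ligands on Rh3 at the start include bis(diisopropylphosphino)ethane and methanol. The phosphorus atoms P2 and P6 form a chelate ring with Rh3, and methanol sits on the metal through its oxygen. The hydrides stand there too: H3, which travels, and its partner, which stays on Rh3 to the end. What about the charge? The system is a singly charged cation, taken without a counterion. Which atoms move? C1-H3 forms, and Rh3-H3 and Rh3-C1 pass into an agostic contact. C5 stays on Rh3 as the carbon of a metal alkyl, and C1 ends as a methyl group. What does the final drawing hide? It is not drawn, but at the end H3 and C1 are still held by Rh3, an agostic contact. How does the starting form prepare the shift? At the start the alkene is already lined up with the bond from Rh3 to H3. Now follow the shape through the three points. At the top of the barrier Rh3-H3 reads 1.62 Å; it is 1.57 Å in the starting form and 1.84 Å in the final form. In the starting form Rh3-C1 is 2.26 Å, at the top of the barrier 2.24 Å, in the final form 2.32 Å. Turn to the carbon chain. C5-C1 runs from 1.38 Å through 1.42 Å at the top of the barrier to 1.50 Å. Watch C5 as well. Rh3-C5 is 2.16 Å at the top of the barrier and 2.07 Å in the final form. Across the chelate, take each phosphorus in turn. In the starting form Rh3-P6 is 2.39 Å, at the top of the barrier 2.34 Å, in the final form 2.25 Å. At the top of the barrier Rh3-P2 stands at 2.31 Å; it is 2.27 Å in the starting form and 2.36 Å in the final form. What of the new bond? C1-H3 is 1.19 Å in the final form. No length is given for C1-H3 in the transition state, where the method is less sure. Now the energies. OrbMol v2 aims to copy ωB97M-V/def2-TZVPD; a small network taught at this level on similar steps corrected its electronic energies. Zero-point energy is missing from the electronic energies, and a hydrogen moves in this step. Gas-phase electronic energy is meant, measured from the first minimum. Going up from the start, you meet a barrier of 4.1 kcal/mol. The barrier is that of a single initial conformer. The end minus the start is -0.9 kcal/mol, too little to call one the lower. One arrangement of the ligands was computed. The remaining steps of the cycle were not computed.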